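The bonds to be made in `C/[CH:3]=[CH:4]/[CH:2]=[CH:5]/COC/[CH:9]=[CH:8]/C(F)(F)F>>C[C@@H:3]1[CH:4]=[CH:2][C@@H:5]2COC[C@H:9]2[C@@H:8]1C(F)(F)F` are C3-C8 and C5-C9, and the bonds that change order are C3-C4, C2-C5, C8-C9 and C4-C2. As drawn, from left to right, this step is an intramolecular Diels-Alder reaction.

What does the single reactant molecule consist of? It is an open chain with one ether oxygen in it. On one side of the oxygen lies the diene, with its double bonds at C3-C4 and C2-C5, joined through the single bond C4-C2. On the other side lies the dienophile, with one double bond at C8-C9. A methylene group links the oxygen to C5, and a second methylene group links it to C9.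

What sits at the reacting atoms? C3 carries a methyl group and one hydrogen. C5 carries the first methylene group of the tether and one hydrogen. C9 carries the second methylene group and one hydrogen, and C8 carries a trifluoromethyl group and one hydrogen. The inner diene atoms C4 and C2 bear one hydrogen each.

Which end joins which? The methyl-bearing end C3 joins the trifluoromethyl-bearing C8, and C5 joins C9, so the two tethered ends become bonded to each other.

What becomes of the double bonds? C3-C4 drops to a single bond. C2-C5 drops to a single bond. C8-C9 drops to a single bond. C4-C2 rises to a double bond.

What is new in `C[C@@H:3]1[CH:4]=[CH:2][C@@H:5]2COC[C@H:9]2[C@@H:8]1C(F)(F)F`? A six-membered carbon ring now runs through C3, C4, C2, C5, C9 and C8, and a five-membered ring holding the oxygen and both methylene groups shares the bond C5-C9 with it. C3 now bears its methyl group, C8 its trifluoromethyl group, and C3, C5, C9 and C8 are each drawn as stereocentres.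

Both barriers are electronic energies in the gas phase, counted from the reactant at its lowest located minimum, on geometries from B3LYP-D3(BJ)/def2-SVP. 27.0 kcal/mol at M06-2X/def2-TZVP, 26.9 kcal/mol at ωB97M-V/def2-TZVP: this step's barrier moves by -0.1 kcal/mol between the two. The class's own record, 329 steps computed alike: a median move of +0.2 kcal/mol, eight of ten from -0.2 kcal/mol to +0.7 kcal/mol: this step lies inside that span. Between M06-2X/def2-TZVP and ωB97M-V/def2-TZVP the class's median move is small, +0.2 kcal/mol: on a next step of this class computed alike it is the allowance that counts: 0.5 kcal/mol around the barrier at M06-2X/def2-TZVP with the median added, as in eight of ten or more of these steps. Tried on this step: 27.2 kcal/mol expected, 26.9 kcal/mol found at ωB97M-V/def2-TZVP: off by 0.3 kcal/mol, inside the allowance.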